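How high is the barrier of this rearrangement, and which number do I mean when I say "the barrier"?

Look at what is drawn: `COC[C:2]([O:4][CH2:9][CH:1]=[CH2:5])=[S:7]>>COC[C:2](=[O:4])[S:7][CH2:5][CH:1]=[CH2:9]`. On the left, C2 carries a methoxymethyl group, O4 and a doubly bonded S7. O4 carries the allyl chain C9, C1, C5, with its double bond between C1 and C5.

The step drawn here, read from left to right, is a concerted [3,3] rearrangement of an O-allylic thiono compound to the S-allylic thiolo compound.

So S7-C5 forms and O4-C9 breaks in the same step. C2-O4 rises to a double bond and S7-C2 drops to a single bond. C9-C1 rises to a double bond and C1-C5 drops to a single bond. At the transition state the reacting atoms form a ring of six atoms, in a boat shape.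

From the structures alone one would expect two things. The forecaster reasoned that the product's carbonyl was worth far more than the reactant's weak carbon-sulfur double bond; it expected the reaction energy to be negative. The forecaster reasoned that a boat would suffer from eclipsing and from poorer overlap of the forming and breaking bonds. It reasoned that the polarizable sulfur would lower the barrier through a long and soft forming bond. The forecaster concluded that the barrier should come from balancing the two.

Numbers need a convention: the level is ωB97M-V/def2-TZVP//B3LYP-D3(BJ)/def2-SVP in the gas phase and the energies are given in electronic energy, unless something else is named; a barrier is counted from the reactant at its lowest located minimum. The calculation arrives at a barrier of 33.2 kcal/mol in electronic energy above the reactant at its lowest located minimum at ωB97M-V/def2-TZVP//B3LYP-D3(BJ)/def2-SVP in the gas phase. As for the height of the climb, the blind forecast of 30.0 kcal/mol for the barrier in electronic energy above the reactant at its lowest located minimum at ωB97M-V/def2-TZVP//B3LYP-D3(BJ)/def2-SVP in the gas phase was 3.2 kcal/mol too low.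

Now keep the saddle point and change the kind of energy. With zero-point energy there is a barrier of 31.7 kcal/mol in electronic energy with zero-point energy above the reactant at its lowest located minimum at ωB97M-V/def2-TZVP//B3LYP-D3(BJ)/def2-SVP in the gas phase. Enthalpy comes next, with a barrier of 31.5 kcal/mol in enthalpy above the reactant at its lowest located minimum at ωB97M-V/def2-TZVP//B3LYP-D3(BJ)/def2-SVP in the gas phase. Free energy brings a barrier of 32.2 kcal/mol in free energy (harmonic, 1 atm) above the reactant at its lowest located minimum at ωB97M-V/def2-TZVP//B3LYP-D3(BJ)/def2-SVP in the gas phase. Treating the low modes after Grimme brings a barrier of 32.1 kcal/mol in free energy (low modes after Grimme, 1 atm) above the reactant at its lowest located minimum at ωB97M-V/def2-TZVP//B3LYP-D3(BJ)/def2-SVP in the gas phase.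

The standard state of a dissolved species is the reference concentration at which its free energy is quoted. The molar standard state gives a barrier of 32.2 kcal/mol in free energy (harmonic, 1 M) above the reactant at its lowest located minimum at ωB97M-V/def2-TZVP//B3LYP-D3(BJ)/def2-SVP in the gas phase. With the low modes after Grimme it gives a barrier of 32.1 kcal/mol in free energy (low modes after Grimme, 1 M) above the reactant at its lowest located minimum at ωB97M-V/def2-TZVP//B3LYP-D3(BJ)/def2-SVP in the gas phase.

Next keep the geometries and change the level: the barrier in electronic energy above the reactant at its lowest located minimum in the gas phase, always with the saddle point and the minima on both sides as optimised at B3LYP-D3(BJ)/def2-SVP, comes to 28.2 kcal/mol at B3LYP-D3(BJ)/def2-SVP, 26.3 kcal/mol at B3LYP-D3(BJ)/def2-TZVP, 33.2 kcal/mol at ωB97X-D/def2-TZVP and 33.2 kcal/mol at ωB97M-V/def2-TZVP. Taking the shifts one at a time, set against B3LYP-D3(BJ)/def2-SVP, B3LYP-D3(BJ)/def2-TZVP//B3LYP-D3(BJ)/def2-SVP lowers the barrier, counted from the reactant at its lowest located minimum, by 1.9 kcal/mol, both in electronic energy in the gas phase. Then, set against B3LYP-D3(BJ)/def2-SVP, ωB97X-D/def2-TZVP//B3LYP-D3(BJ)/def2-SVP raises the barrier, counted from the reactant at its lowest located minimum, by 5.0 kcal/mol, both in electronic energy in the gas phase.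

Where does the step lead? The step has a -13.1 kcal/mol reaction energy in electronic energy between the minima at the two ends of the path at ωB97M-V/def2-TZVP//B3LYP-D3(BJ)/def2-SVP in the gas phase. The path also shows a -11.9 kcal/mol reaction energy in electronic energy between the minima at the two ends of the path at B3LYP-D3(BJ)/def2-SVP in the gas phase. The calculation adds a -13.4 kcal/mol reaction energy in electronic energy between the separate, relaxed molecules of the two sides at ωB97M-V/def2-TZVP//B3LYP-D3(BJ)/def2-SVP in the gas phase. The blind forecast of -18.0 kcal/mol for the reaction energy in electronic energy between the separate, relaxed molecules of the two sides at ωB97M-V/def2-TZVP//B3LYP-D3(BJ)/def2-SVP in the gas phase was 4.6 kcal/mol too low.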